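I start with the drawing: `N#Cc1cccc([C:4]#[N+:5][O-:8])c1.C/[CH:7]=[CH:9]\C=O>>C[C@@H:7]1[C:4](c2cccc(C#N)c2)=[N:5][O:8][C@@H:9]1C=O`. On the left, C4 is the carbon end of the nitrile oxide, and it carries a benzene ring with a cyano group in the meta position. C4 is joined to N5, and N5 to O8; as drawn, N5 has the positive charge and O8 the negative one. The partner is a small alkene: C7 carries a methyl group, C9 carries an aldehyde group, and the two are joined by the double bond. On the right, C7 is bonded to C4 and C9 to O8. So two bonds form, C4-C7 and O8-C9, and C7-C9 drops to a single bond. C4-N5 is drawn triple on the left and double on the right. The product has a ring of five atoms, C4, N5, O8, C9 and C7, with the benzene ring on C4, the methyl group on C7 and the aldehyde group on C9.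

As drawn, from left to right, this step is a 1,3-dipolar cycloaddition of a nitrile oxide to an alkene.

The saddle point and the minima on both sides were optimised at B3LYP-D3(BJ)/def2-SVP. At that saddle point the reacting atoms form a ring of five atoms, and the aldehyde group is s-cis, with its oxygen on the same side of its bond to C9 as the double bond C7-C9.

How high is the barrier for joining these two molecules? How much energy separates the two sides? And what do those two figures read at other levels, taken as single points on these structures?

To set the terms, here the level is B3LYP-D3(BJ)/def2-SVP in the gas phase, energies are told in electronic energy and a barrier is measured from the separated molecules, save where something else is named. For the step as drawn, the calculation gives a 7.6 kcal/mol barrier at B3LYP-D3(BJ)/def2-SVP in the gas phase, in electronic energy, above the separated molecules. Between the two sides stands a -38.2 kcal/mol reaction energy at B3LYP-D3(BJ)/def2-SVP in the gas phase, in electronic energy, between the separate, relaxed molecules of the two sides.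

The first thing I change is the basis set alone. That single point comes to a 10.2 kcal/mol barrier at B3LYP-D3(BJ)/def2-TZVP//B3LYP-D3(BJ)/def2-SVP in the gas phase, in electronic energy, above the separated molecules. For the whole step it has a -34.7 kcal/mol reaction energy at B3LYP-D3(BJ)/def2-TZVP//B3LYP-D3(BJ)/def2-SVP in the gas phase, in electronic energy, between the separate, relaxed molecules of the two sides. From B3LYP-D3(BJ)/def2-SVP to B3LYP-D3(BJ)/def2-TZVP//B3LYP-D3(BJ)/def2-SVP the barrier, counted from the separated molecules, rises by 2.6 kcal/mol; both barriers are in electronic energy in the gas phase.

Now the basis set stays as it was and the functional is exchanged, one level after another. The next single point brings a 9.9 kcal/mol barrier at PBE0-D3(BJ)/def2-TZVP//B3LYP-D3(BJ)/def2-SVP in the gas phase, in electronic energy, above the separated molecules. For the two sides it has a -43.2 kcal/mol reaction energy at PBE0-D3(BJ)/def2-TZVP//B3LYP-D3(BJ)/def2-SVP in the gas phase, in electronic energy, between the separate, relaxed molecules of the two sides. From B3LYP-D3(BJ)/def2-SVP to PBE0-D3(BJ)/def2-TZVP//B3LYP-D3(BJ)/def2-SVP the barrier, counted from the separated molecules, rises by 2.3 kcal/mol; both barriers are in electronic energy in the gas phase.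

Another exchange of functional leads to a 12.4 kcal/mol barrier at ωB97M-V/def2-TZVP//B3LYP-D3(BJ)/def2-SVP in the gas phase, in electronic energy, above the separated molecules. The step as a whole stands at a -47.5 kcal/mol reaction energy at ωB97M-V/def2-TZVP//B3LYP-D3(BJ)/def2-SVP in the gas phase, in electronic energy, between the separate, relaxed molecules of the two sides. From B3LYP-D3(BJ)/def2-SVP to ωB97M-V/def2-TZVP//B3LYP-D3(BJ)/def2-SVP the barrier, counted from the separated molecules, rises by 4.8 kcal/mol; both barriers are in electronic energy in the gas phase.

The last level on my list gives a 14.2 kcal/mol barrier at ωB97X-D/def2-TZVP//B3LYP-D3(BJ)/def2-SVP in the gas phase, in electronic energy, above the separated molecules. For the whole step the figure is a -42.5 kcal/mol reaction energy at ωB97X-D/def2-TZVP//B3LYP-D3(BJ)/def2-SVP in the gas phase, in electronic energy, between the separate, relaxed molecules of the two sides. From B3LYP-D3(BJ)/def2-SVP to ωB97X-D/def2-TZVP//B3LYP-D3(BJ)/def2-SVP the barrier, counted from the separated molecules, rises by 6.6 kcal/mol; both barriers are in electronic energy in the gas phase.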